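`[CH3:1][OH:4].CC(C)OC[CH:7]=[O:9]>>[CH2:1]=[O:4].CC(C)OC[CH2:7][OH:9]`

`[CH3:1][OH:4].FC(F)C[CH:7]=[O:9]>>[CH2:1]=[O:4].FC(F)C[CH2:7][OH:9]`

The pair shown is made of two reactions of a single class: from left to right as drawn, an uncatalysed transfer of two hydrogens from an alcohol to a carbonyl group each time.

The single change between the two structures is one group: an isopropoxy group in the isopropoxy member, a difluoromethyl group in the difluoromethyl member. On the left-hand side of each reaction stand methanol and an aldehyde that bears this group; on the right-hand side stand formaldehyde and the primary alcohol that bears it. The right-hand side has two bonds that the left-hand side lacks, H1-C7 and H4-O9, and the bonds H1-C1 and O4-H4 are gone. C1-O4 rises to a double bond, and C7-O9 drops to a single bond. The changed group stands on none of the atoms C1, O4, C7 and O9. On each side of both reactions it is attached to the methylene carbon bonded to C7, and that one carbon atom separates it from C7.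

The level B3LYP-D3(BJ)/def2-SVP and electronic energy are common to the four reaction energies; lower means more negative or less positive, and a lower member is named only where the two differ by more than 1.0 kcal/mol; either member's reaction energy is a difference between the separate, relaxed molecules of the two sides: right-hand side less left-hand side; the same structures, those optimised in the gas phase, are used in both media. The isopropoxy member has a reaction energy of 0.4 kcal/mol in the gas phase, the difluoromethyl member one of 1.7 kcal/mol: a difference of 1.3 kcal/mol, and the isopropoxy member lies lower. In a conductor-like polarizable continuum model of toluene the reaction energy of the isopropoxy member is 1.2 kcal/mol and that of the difluoromethyl member 2.5 kcal/mol: a difference of 1.3 kcal/mol, and the isopropoxy member lies lower. Run the difluoromethyl member's reaction forwards and the isopropoxy member's backwards, on paper: the energy of that exchange is the difluoromethyl member's reaction energy less the isopropoxy member's. The step from the gas phase to the conductor-like model of toluene changes the reaction energy of the isopropoxy member by +0.8 kcal/mol and that of the difluoromethyl member by +0.8 kcal/mol; the difference is +1.3 kcal/mol both times: unchanged to the tenth. In this class, where 242 pairs of 215 reactions are counted, the median shift of a reaction energy is 0.5 kcal/mol in size, the median change of a difference 0.3 kcal/mol; eight in ten differences change by 0.6 kcal/mol or less; a lower member is named in the gas phase in 153 pairs; in the conductor-like model of toluene that member stays lower in 146, gives way in none, and the call is too close in 7; this pair is part of that count. Given a further pair from this class, take the difference in the conductor-like model of toluene to be its value in the gas phase: within 0.6 kcal/mol of that value eight times out of ten; of the 153 ranked pairs the ranking survives in 146; for a single reaction energy the median shift is 0.5 kcal/mol, above the difference's 0.3 kcal/mol yet under two times that; agreement between the two settings is counted; the accuracy of the continuum model is a separate matter. In this pair the difference is the same to the tenth at both settings, within the rule's 0.6 kcal/mol; the ranking is the same both times: the isopropoxy member lies lower in the gas phase and in the conductor-like model of toluene.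

How often such an estimate holds was counted on some computed cases of the class; for further cases it may hold less often.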